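`F[C:5]F.Br[C:6]1=[CH:4]CCC1`

The bonds to be made, C5-C6 and C5-C4, and the bond C6-C4, which drops to a single bond, are read from the reaction as drawn: `F[C:5]F.Br[C:6]1=[CH:4]CCC1>>F[C:5]1(F)[C@@:6]2(Br)CCC[C@@H:4]12`. The step drawn here, read from left to right, is an addition of a singlet carbene to an alkene (cyclopropanation). Two molecules stand on the left. One is difluorocarbene, in which C5 has two fluorine atoms as its only neighbours. The other is bromocyclopentene, a five-membered carbon ring with its double bond between C6 and C4. C6 bears the bromine atom and C4 one hydrogen atom; the remaining ring members are three methylene carbons. One molecule stands on the right, a bicycle in which a three-membered ring and a five-membered ring share the C6-C4 edge. C5 is the third member of the three-membered ring. No bond drawn on the left is gone. C6 has bromine and three carbon neighbours on the product side, and C4 has hydrogen and three carbon neighbours. Each reaction energy is taken between the separate, relaxed molecules of the two sides; electronic energies in the gas phase are used throughout; one set of geometries, optimised at B3LYP-D3(BJ)/def2-SVP, serves both levels. The reaction energy of this step is -53.6 kcal/mol at B3LYP-D3(BJ)/def2-SVP, -48.1 kcal/mol at ωB97M-V/def2-TZVP; that is a shift of +5.5 kcal/mol. In this class, with 134 steps counted, shifts run from +3.1 kcal/mol to +5.7 kcal/mol in eight cases of ten, with a median of +5.1 kcal/mol; this step, one of those counted, lies inside that span. For a further step in this class, the reaction energy at ωB97M-V/def2-TZVP is estimated as the one at B3LYP-D3(BJ)/def2-SVP plus 5.1 kcal/mol; the margin is 2.0 kcal/mol, as far as that span reaches from the median; such a margin covers the move from one level to the other and says nothing of the error left at the second. On this step: -53.6 kcal/mol plus 5.1 kcal/mol gives -48.5 kcal/mol; at ωB97M-V/def2-TZVP the calculation gives -48.1 kcal/mol; the difference, 0.4 kcal/mol, is inside the margin.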